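Begin with what sits on the reacting atoms, as drawn in `[BH3-:5][NH3+:4].C[C:1](c1cccc(C(F)(F)F)c1)=[O:6]>>[BH2:5][NH2:4].C[C@@H:1](c1cccc(C(F)(F)F)c1)[OH:6]`. As drawn, from left to right, this step is a transfer of two hydrogens from an amine borane to a carbonyl group. The amine borane `[BH3-:5][NH3+:4]` has a boron, B5, bonded to a nitrogen, N4. What sits on those two atoms? B5 carries three hydrogens, H5 among them, and a formal negative charge; N4 carries three hydrogens, H4 among them, and a formal positive charge. The ketone `C[C:1](=[O:6])c1cccc(C(F)(F)F)c1` has its carbonyl carbon C1 double-bonded to the oxygen O6. C1 also bears a methyl group and a benzene ring, and that ring has a trifluoromethyl group in the meta position relative to C1. Which bonds change? H5 passes from boron to carbon: B5-H5 breaks and H5-C1 forms. H4 passes from nitrogen to oxygen: H4-N4 breaks and H4-O6 forms. C1-O6 drops to a single bond. What do you find on the right? You find the alcohol `C[C@H:1]([OH:6])c1cccc(C(F)(F)F)c1`, whose C1 bears four different groups: the methyl group, the benzene ring, the former H5 and the hydroxyl group made of O6 and the former H4. The drawing gives C1 a defined configuration. Beside the alcohol stands `[BH2:5][NH2:4]`, in which B5 and N4 each hold two hydrogens and neither atom carries a formal charge. The structures are the gas-phase ones throughout, and a solvent model is laid on them in single-point calculations; every barrier is taken from the separated molecules; the barriers told here are electronic energies, all at B3LYP-D3(BJ)/def2-SVP. From the gas phase to a conductor-like polarizable continuum model of toluene this step's barrier goes from 2.5 kcal/mol to 8.0 kcal/mol: the change of medium shifts the barrier by +5.5 kcal/mol. Across the 62 steps counted in this class, the barrier shifts by a median of +5.3 kcal/mol, in eight of ten steps by +4.6 kcal/mol to +5.9 kcal/mol; this step is one of the counted; it lies within that span. Where a further step of this class comes in, the barrier in the conductor-like model of toluene is estimated as the one in the gas phase plus 5.3 kcal/mol; the margin on that is 0.7 kcal/mol (so far does the span reach from its median); what the margin covers is the shift's spread among the counted steps, not a model's error. Carried out on this step, the rule gives 2.5 kcal/mol plus 5.3 kcal/mol, that is 7.8 kcal/mol; the calculation in the conductor-like model of toluene gives 8.0 kcal/mol, a distance of 0.2 kcal/mol, inside the margin; had nothing been added, 5.5 kcal/mol would lie between the two.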